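Begin with what sits on the reacting atoms in this reaction: `C=C[C:6]#[N+:8][O-:7].N#CC[N:4]=[CH2:1]>>C=C[C:6]1=[N:8][O:7][CH2:1][N:4]1CC#N`. The step drawn here, read from left to right, is a 1,3-dipolar cycloaddition of a nitrile oxide to an imine.

Take the nitrile oxide, `C=C[C:6]#[N+:8][O-:7]`. What does C6 carry? A vinyl group on one side and a triple bond to N8 on the other. N8 is bonded to O7, and the drawing gives N8 a formal positive charge and O7 a formal negative one. The carbon-carbon double bond of the vinyl group stands on both sides of the arrow.

Now the imine, `N#CC[N:4]=[CH2:1]`. What does N4 carry? A single bond to a cyanomethyl group, which is a methylene carbon bearing a cyano group, and a double bond to C1. C1 is a plain methylene end with two hydrogens. The cyano group also stands unchanged on both sides of the arrow.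

Which bonds must change? Two bonds form: C6-N4 joins the carbon of the nitrile oxide to the imine nitrogen, and O7-C1 joins the oxygen to the methylene end. C6-N8 drops to a double bond, and N4-C1 drops to a single bond. How many atoms take part? The nitrile oxide brings C6, N8 and O7, and the imine brings N4 and C1: at the saddle point these reacting atoms form a ring of five atoms.

What is new in the product, `C=C[C:6]1=[N:8][O:7][CH2:1][N:4]1CC#N`? It has a ring of five atoms and carries neutral atoms throughout. C6 now bears the vinyl group, N4 and its double bond to N8, while N4 bears the cyanomethyl group, C1 and C6.

On geometries from B3LYP-D3(BJ)/def2-SVP throughout: electronic energies in the gas phase, with barriers from the separated molecules. The barrier of this step: 14.2 kcal/mol at M06-2X/def2-TZVP; 11.4 kcal/mol at ωB97M-V/def2-TZVP; the move, -2.8 kcal/mol. Among the 50 steps of its class computed alike the median move is -2.6 kcal/mol; between -3.4 kcal/mol and -1.6 kcal/mol lie eight of ten: this step lies inside that span. The barrier at M06-2X/def2-TZVP with the class's median added came within 1.0 kcal/mol of the barrier at ωB97M-V/def2-TZVP in eight of ten or more of these steps: allow for as much on a next step of the class. For this step too the sum came within the allowance: 11.6 kcal/mol, 0.2 kcal/mol from its barrier at ωB97M-V/def2-TZVP; with nothing added the two barriers lie 2.8 kcal/mol apart; this step is itself among the 50 steps counted.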